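`C[SiH:7](C)[CH2:6]/[CH:1]=[CH:5]/c1ccc(Br)cc1>>C[SiH:7](C)[C@@H:5](c1ccc(Br)cc1)[CH:1]=[CH2:6]`

`CC(C)C/[CH:5]=[CH:1]/[CH2:6][SiH:7](C)C>>CC(C)C[C@H:5]([CH:1]=[CH2:6])[SiH:7](C)C`

Taken from left to right as drawn, the one reaction is a 1,3-silyl shift of an allylsilane and so is the other.

The single change between the two reactions is the group on C5: a 4-bromophenyl group in the 4-bromophenyl member, an isobutyl group in the isobutyl member. The left-hand side of each reaction is an allylsilane in which Si7, carrying two methyl groups and a hydrogen, is bonded to the methylene carbon C6; C6 is bonded to C1, and C1 is joined by a double bond to C5. On the right-hand side, Si7 stands on C5, and C1 is joined by a double bond to the terminal carbon C6. In both reactions, Si7-C5 forms and Si7-C6 breaks. C6-C1 rises to a double bond, and C1-C5 drops to a single bond. On both sides the varied group is attached directly to C5, an atom whose bonds change, and C5 is bonded to C1. In the 4-bromophenyl member, a ring carbon is bound to C5, and the bromine stands on the ring position opposite that carbon. In the isobutyl member, a methylene carbon is bound to C5, and the branching carbon with its two methyl groups stands one atom further off.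

Only the medium changes; the reaction energies stay electronic and at B3LYP-D3(BJ)/def2-SVP; for both members the reaction energy is taken between the reactant and the product, each at its lowest located minimum, right-hand side less left-hand side; the four numbers rest on the structures optimised in the gas phase; reaction energies are ranked with their signs, the more negative being the lower, and not ranked at 1.0 kcal/mol or less apart.

Taken in the gas phase, the reaction energy is 5.5 kcal/mol in the 4-bromophenyl member's case and 3.2 kcal/mol in the isobutyl member's, so that the isobutyl member lies 2.3 kcal/mol lower.

The reaction energies in a conductor-like polarizable continuum model of acetonitrile are 5.6 kcal/mol (the 4-bromophenyl member) and 3.2 kcal/mol (the isobutyl member); the difference comes to 2.4 kcal/mol, and the lower value belongs to the isobutyl member.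

Subtracting the 4-bromophenyl member's reaction energy from the isobutyl member's gives the energy of a formal exchange: the isobutyl member's reaction forwards, the 4-bromophenyl member's backwards.

On going from the gas phase to the conductor-like model of acetonitrile the reaction energy of the 4-bromophenyl member shifts by +0.1 kcal/mol, the one of the isobutyl member by 0.0 kcal/mol; the difference reads -2.3 kcal/mol in the gas phase and -2.4 kcal/mol in the conductor-like model of acetonitrile and so changes by 0.1 kcal/mol.

In this class, where 241 pairs of 183 reactions are counted, the median shift of a reaction energy is 0.1 kcal/mol in size, the median change of a difference 0.2 kcal/mol; eight in ten differences change by 0.5 kcal/mol or less; ranking is possible in the gas phase for 133 pairs: in the conductor-like model of acetonitrile the ranking comes out the same in 122, opposite in none, too close to call in 11; this pair was itself counted.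

In the case of one more pair from this class, the difference in the conductor-like model of acetonitrile can be put equal to the one in the gas phase, a rule that is off by 0.5 kcal/mol or less eight times out of ten; of the 133 ranked pairs the ranking survives in 122; for a single reaction energy the median shift, 0.1 kcal/mol, is not above the 0.2 kcal/mol by which a difference changes; the 0.5 kcal/mol reflects how the differences scatter, not how accurate the continuum model is.

This pair's own difference changes by 0.1 kcal/mol between the two settings, within the rule's 0.5 kcal/mol; the ranking is the same both times: the isobutyl member lies lower in the gas phase and in the conductor-like model of acetonitrile.

How often such an estimate holds was counted on some computed cases of the class; for further cases it may hold less often.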